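The carbon end of the diazo compound `CN(C)C(=O)[CH:2]=[N+:1]=[N-:8]`, C2, carries one hydrogen and the carbonyl carbon of a dimethylamide group; the alkene `C[C:9]1=[CH:7]C1` has a methyl group on C9 and a hydrogen on C7. The reaction as drawn is `CN(C)C(=O)[CH:2]=[N+:1]=[N-:8].C[C:9]1=[CH:7]C1>>CN(C)C(=O)[C@H:2]1[N:1]=[N:8][C@@H:7]2C[C@:9]12C`. As drawn, from left to right, this step is a 1,3-dipolar cycloaddition of a diazo compound to an alkene.

In the diazo compound, C2 is double-bonded to N1, the middle nitrogen, which carries the formal plus charge. N1 is double-bonded in turn to N8, the end nitrogen, which carries the formal minus charge. The carbonyl group stands directly on C2, and the amide nitrogen beyond it bears two methyl groups. In the other molecule, C9 and C7 are the two alkene carbons of a three-membered ring, closed by an unlabelled methylene carbon bonded to both. That methylene carbon has no bond that changes.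

Two bonds form: C2-C9 joins the diazo carbon to the ring carbon with the methyl group, and N8-C7 joins the end nitrogen to the ring carbon with the hydrogen. C2-N1 drops to a single bond, and C9-C7 drops to a single bond. The product has a new five-membered ring made of C2, N1, N8, C7 and C9, with a double bond drawn between the two nitrogens and no formal charge on either. This new ring shares the C9-C7 bond with the three-membered ring. C2 keeps its hydrogen and amide group, C9 its methyl group, and C7 its hydrogen.

Gas phase, electronic energies, barriers from the separated molecules; the geometries come from B3LYP-D3(BJ)/def2-SVP. This step's barrier reads 10.7 kcal/mol at B3LYP-D3(BJ)/def2-SVP and 14.1 kcal/mol at B3LYP-D3(BJ)/def2-TZVP, a move by +3.4 kcal/mol. In its class, 633 steps computed alike, the same change comes to +2.9 kcal/mol in the median and to between +2.1 kcal/mol and +4.3 kcal/mol in eight of ten: this step lies inside that span. In eight of ten or more of these steps the class's median, added to the barrier at B3LYP-D3(BJ)/def2-SVP, gave the barrier at B3LYP-D3(BJ)/def2-TZVP to within 1.4 kcal/mol: on a next step of the class computed alike allow for that much. Held against this step: the sum, 13.6 kcal/mol, lies 0.5 kcal/mol from the barrier at B3LYP-D3(BJ)/def2-TZVP, 14.1 kcal/mol: inside the allowance.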